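`[BH3-:1][NH3+:3].CCC[N:4]=[C:5](C)C>>[BH2:1][NH2:3].CCC[NH:4][CH:5](C)C`

`[BH3-:1][NH3+:3].C[C:5](C)=[N:4]c1cccc(F)c1>>[BH2:1][NH2:3].C[CH:5](C)[NH:4]c1cccc(F)c1`

Taken from left to right as drawn, the one reaction is a transfer of two hydrogens from an amine borane to an imine and so is the other.

In the propyl member and the 3-fluorophenyl member alike, the left-hand side pairs the same amine borane, with H1 on B1, H3 on N3 and a formal charge on each of B1 and N3, with an imine whose C5 carries two methyl groups and is double-bonded to N4. The right-hand side of each reaction also holds two molecules: a neutral compound of B1 and N3 with two hydrogens on each of these atoms, and an amine in which C5 carries the former H1 and N4 carries the former H3. Two bonds stand on the right-hand side that the left-hand side lacks, H3-N4 and H1-C5; two are gone, H3-N3 and B1-H1; and C5-N4 drops to a single bond. The one group that is changed is the substituent on N4: a straight propyl chain in the propyl member, a 3-fluorophenyl ring in the 3-fluorophenyl member. On both sides of each reaction this group is bonded directly to N4, an atom whose bonds change, and stands next to C5 across N4. The fluorine of the ring lies further off, meta to the ring carbon bonded to N4.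

Only the medium changes; the reaction energies stay electronic and at B3LYP-D3(BJ)/def2-SVP; reaction energies are ranked with their signs, the more negative being the lower, and not ranked at 1.0 kcal/mol or less apart; for both members the reaction energy is taken between the separate, relaxed molecules of the two sides, right-hand side less left-hand side; the same structures, those optimised in the gas phase, are used in both media. Taken in the gas phase, the reaction energy is -26.0 kcal/mol in the propyl member's case and -29.6 kcal/mol in the 3-fluorophenyl member's, so that the 3-fluorophenyl member lies 3.6 kcal/mol lower. The propyl member's reaction energy in a conductor-like polarizable continuum model of toluene amounts to -19.3 kcal/mol, the 3-fluorophenyl member's to -23.6 kcal/mol; the difference comes to 4.3 kcal/mol, and the lower value belongs to the 3-fluorophenyl member. Subtracting the propyl member's reaction energy from the 3-fluorophenyl member's gives the energy of a formal exchange: the 3-fluorophenyl member's reaction forwards, the propyl member's backwards. The shifts from the gas phase to the conductor-like model of toluene are +6.7 kcal/mol (the propyl member) and +6.0 kcal/mol (the 3-fluorophenyl member); the difference was -3.6 kcal/mol and becomes -4.3 kcal/mol: a change of 0.7 kcal/mol. Within the class (151 counted pairs from 125 reactions), the median shift of a reaction energy is 6.0 kcal/mol in size, the median change of a difference 0.3 kcal/mol; eight in ten differences change by 0.6 kcal/mol or less; a lower member is named in the gas phase in 95 pairs; in the conductor-like model of toluene that member stays lower in 93, gives way in none, and the call is too close in 2; that count includes this pair. For a pair of the class that was not counted, estimate the difference in the conductor-like model of toluene by the one in the gas phase; eight times out of ten the two lie within 0.6 kcal/mol; the lower member stays the lower in 93 of 95 pairs that can be ranked; single reaction energies are shifted at least twice as much, 6.0 kcal/mol against 0.3 kcal/mol in the median; the counts compare one setting with the other and give no verdict on the continuum model. The rule, applied to this pair, misses by 0.7 kcal/mol, outside the 0.6 kcal/mol allowed; the 3-fluorophenyl member stays the lower member, in the gas phase and in the conductor-like model of toluene.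

How often such an estimate holds was counted on some computed cases of the class; for further cases it may hold less often.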